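How far is a reaction energy corrected between two kinds of energy when an azimine and an alkene join, and what margin do I keep on a further step?

Start with the groups at the reacting atoms in the step as drawn: `C/[N:3]=[N+:7](\C)[N-:5]C(=O)C(F)(F)F.C/[CH:2]=[CH:8]/C>>C[N:3]1[N:7](C)[N:5](C(=O)C(F)(F)F)[C@H:8](C)[C@H:2]1C`. The step drawn here, read from left to right, is a 1,3-dipolar cycloaddition of an azimine to an alkene.

The left side holds two separate molecules. The azimine is an open chain of three nitrogens, N3, N7 and N5, with a formal plus charge on the central N7 and a formal minus charge on the end atom N5. A methyl group sits on N3 and another on N7, and N5 carries a trifluoroacetyl group, bonded to it through the carbonyl carbon. The alkene is drawn trans: C2 and C8 are its two doubly bonded carbons, and each bears one methyl group. The right side holds one molecule, a saturated five-membered ring of three nitrogens and two carbons, with no formal charge on any atom. Two bonds are new there: N3-C2 forms at one end of the azimine chain, and N5-C8 forms at the other. The double bond N3-N7 drops to a single bond, and the double bond C2-C8 drops to a single bond. C2 and C8 are stereocentres on the product side, drawn with a defined configuration.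

A single level serves throughout, B3LYP-D3(BJ)/def2-SVP in the gas phase, for geometries and harmonic frequencies too; both reaction energies are differences between the separate, relaxed molecules of the two sides, product side less reactant side; the class is one in which two molecules become one. The correction of this step is +4.8 kcal/mol: its reaction energy is -44.2 kcal/mol in electronic energy and -39.4 kcal/mol with zero-point energy. Every vibration keeps some energy even at absolute zero, its zero-point energy; one molecule made from two has more vibrations than the two had together. For the 22,029 computed steps of whatever class in which two molecules become one, the largest with 28 non-hydrogen atoms, the median correction is +4.5 kcal/mol, four in five from +3.4 kcal/mol to +5.6 kcal/mol; without a class to go by, the estimate is the electronic reaction energy plus 4.5 kcal/mol, give or take 1.1 kcal/mol. That count is mostly of cycloadditions, though, and a whole class of any kind can lie outside its margin. The 232 steps counted for this class have their median correction at +4.6 kcal/mol, and four in five of the corrections lie between +4.2 kcal/mol and +5.1 kcal/mol; this step's own correction lies inside that range. Knowing the class sharpens the estimate: add 4.6 kcal/mol to the electronic reaction energy of a further step to reach the one with zero-point energy, margin 0.5 kcal/mol, that range's farthest reach from its median; both margins are on the correction between the two kinds of energy, neither on the level's own error. For this step the coarser estimate is -39.7 kcal/mol, the computed value -39.4 kcal/mol: 0.3 kcal/mol away, inside the coarser rule's margin of 1.1 kcal/mol. By the class's rule the estimate is -44.2 kcal/mol plus 4.6 kcal/mol, or -39.6 kcal/mol: a gap of 0.2 kcal/mol to the computed -39.4 kcal/mol, inside that rule's margin of 0.5 kcal/mol; here the class's rule comes nearer.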